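`O=C(C(F)(F)F)[C:9]1=[C:7](C(F)(F)F)[C@H:3]2CC[C@@H:2]1[C:8]2=[O:5]`

Start with what is on the drawing, the way I read any substrate. The ketone carbon C8 is a one-atom bridge between C2 and C3, and each of those two carbons carries one hydrogen. C2 is joined to C9, which bears a trifluoroacetyl group. C3 is joined to C7, which bears a trifluoromethyl group. C9 and C7 share a ring double bond, and two methylene carbons link C2 and C3 on the other side, which completes a six-membered ring.

The scheme is `O=C(C(F)(F)F)[C:9]1=[C:7](C(F)(F)F)[C@H:3]2CC[C@@H:2]1[C:8]2=[O:5]>>[O+:5]#[C-:8].O=C(C(F)(F)F)[C:9]1=[CH:2]CC[CH:3]=[C:7]1C(F)(F)F`.

The step drawn here, read from left to right, is a cheletropic loss of carbon monoxide from a cyclic ketone to a diene.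

From the drawing, C2-C8 breaks and C3-C8 breaks, and C8 leaves with O5 as carbon monoxide, with C8-O5 rising to a triple bond. In the ring left behind, C2-C9 rises to a double bond and C7-C3 rises to a double bond, while C9-C7 drops to a single bond. The trifluoroacetyl and trifluoromethyl groups stay where they were.

What does it cost to lose that bridge, and how far does the number differ from one level to the next? The saddle point and the minima on both sides were optimised at B3LYP-D3(BJ)/def2-SVP, and every other level here is a single point on those structures. Here the level is B3LYP-D3(BJ)/def2-SVP in the gas phase, energies are told in electronic energy and a barrier is measured from the reactant at its lowest located minimum, save where something else is named.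

For this step the calculation gives a 31.8 kcal/mol barrier at B3LYP-D3(BJ)/def2-SVP in the gas phase, in electronic energy, above the reactant at its lowest located minimum. The whole step comes out with a reaction energy of 9.5 kcal/mol at B3LYP-D3(BJ)/def2-SVP in the gas phase, in electronic energy, between the separate, relaxed molecules of the two sides.

What does the next level make of the same structures? On those geometries it gives a 31.2 kcal/mol barrier at B3LYP/6-31G(d)//B3LYP-D3(BJ)/def2-SVP in the gas phase, in electronic energy, above the reactant at its lowest located minimum. Going from B3LYP-D3(BJ)/def2-SVP to B3LYP/6-31G(d)//B3LYP-D3(BJ)/def2-SVP, in electronic energy in the gas phase, moves the barrier, counted from the reactant at its lowest located minimum, by 0.6 kcal/mol: the two values count as about the same. For the whole step, the same geometries give a reaction energy of 5.2 kcal/mol at B3LYP/6-31G(d)//B3LYP-D3(BJ)/def2-SVP in the gas phase, in electronic energy, between the separate, relaxed molecules of the two sides.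

What does the last level make of them? On the same geometries it comes to a 39.8 kcal/mol barrier at ωB97X-D/def2-SVP//B3LYP-D3(BJ)/def2-SVP in the gas phase, in electronic energy, above the reactant at its lowest located minimum. Going from B3LYP-D3(BJ)/def2-SVP to ωB97X-D/def2-SVP//B3LYP-D3(BJ)/def2-SVP, in electronic energy in the gas phase, raises the barrier, counted from the reactant at its lowest located minimum, by 8.0 kcal/mol. For the whole step, those geometries give a reaction energy of 13.5 kcal/mol at ωB97X-D/def2-SVP//B3LYP-D3(BJ)/def2-SVP in the gas phase, in electronic energy, between the separate, relaxed molecules of the two sides. Outside that comparison, ωB97M-V/def2-TZVP, which benchmarks usually find more accurate, gives this step a barrier of 34.5 kcal/mol and a reaction energy of +4.9 kcal/mol on the same geometries.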